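`N1(c2ccc(cc2)C(c2c3c(cc(O)cc3)sc2-c2ccc(O)cc2)=O)C[CH2:3][N:1]([CH2:2]C1)[C:4](=[O:7])[C:6](C)=[CH2:5]`

The moving part is the bond C4-N1 in this molecule: `N1(c2ccc(cc2)C(c2c3c(cc(O)cc3)sc2-c2ccc(O)cc2)=O)C[CH2:3][N:1]([CH2:2]C1)[C:4](=[O:7])[C:6](C)=[CH2:5]` What happens here is a turn around the bond from carbon to nitrogen in a tertiary amide. On C4 sit O7 and the alkenyl carbon C6, which bears a methyl group and the methylene C5, and on N1 sit the ring carbons C2 and C3 of a piperazine. The far nitrogen of that ring carries a benzene ring, which leads through a ketone to a benzothiophene bearing a hydroxyl group and a hydroxyphenyl group. In the starting form C3 stands on the side of O7, and in the final form C2 does. The drawing makes C3 and C2 equivalent: the two ends differ only in how the rest is folded. The origin of geometries and energies is a neural network potential, OrbMol v2.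

The forecaster, given the structures, the kind of step and a remark on the starting form, and no number, judged the aryl group on the far nitrogen too remote to matter and took the two ends as almost level, with C2 and C3 nearly equivalent. It reasoned that the barrier came from breaking the donation of the nitrogen lone pair into the carbonyl, and it began from the cost of a plain dialkyl amide in the gas phase. It then noted that C6, bearing a methyl group and the methylene C5, crowded the ring carbon opposite O7, which strained the amide and turned the alkenyl group out of the carbonyl plane. That strain, it argued, raised the starting minimum and slightly weakened the donation into the carbonyl. At the saddle point it pictured the ring standing roughly perpendicular to the carbonyl plane, relieving the clash, while the alkenyl group conjugated better with a carbonyl no longer fed by nitrogen, and it therefore set the barrier somewhat below the plain amide value. It also pictured N1 pyramidalising as the lone pair left the pi system, with the bond C4-N1 stretching toward a single bond between a carbonyl carbon and an amine nitrogen.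

Barriers count from the starting form, as gas-phase electronic energy. The computation gives a climb of 13.3 kcal/mol to the saddle point. One initial conformer stands behind the barrier. The guess of 13.5 kcal/mol for the barrier lay 0.2 kcal/mol too high. The end minus the start comes to 0.0 kcal/mol, and the two count as level. OrbMol v2 was trained to match ωB97M-V/def2-TZVPD. C4-N1 reads 1.44 Å at the top of the barrier, against 1.37 Å in the starting form and 1.37 Å in the final form. On the axis at the transition state the forecaster named 1.45 Å, which is 0.01 Å too long. The angle sum at N1 moves from 358° through about 330° at the top of the barrier to 359°. The torsions follow the ring carbons through the turn. The dihedral angle O7-C4-N1-C3 moves from about 0° in the starting form to -60° at the top of the barrier and to about 165° in the final form. In the starting form the torsion O7-C4-N1-C2 is about -165°, at the top of the barrier 61°, in the final form about 0°. At the top of the barrier both groups on N1 lean toward O7, one on each face of the carbonyl plane. The group joined through C6-C4 turns as well. The departure from flat about C6-C4 reads about 0° at the top of the barrier, against about 55° in the starting form and about 55° in the final form. Two neighbouring bonds complete the geometry. In the starting form C4-O7 is 1.22 Å, at the top of the barrier 1.21 Å, in the final form 1.22 Å. C4-C6 is 1.50 Å at all three points. Only one of the two ways over the top was followed.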